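The task is to follow this reaction along its path from the reactant end to the product end, and to say where the transition state lies and how high its barrier stands.

At the reactant end of the path, the bonds stand as drawn on the left of `C/[N+:6]([CH2-:4])=[CH:2]/[C:7](C)=[O:10].C[C:1]#[C:8]c1ncco1>>C[N:6]1[CH2:4][C:1](C)=[C:8](c2ncco2)[C@@H:2]1[C:7](C)=[O:10]`. In the first molecule, N6 carries a methyl group, a double bond to C2 and a single bond to the methylene carbon C4. N6 bears a formal positive charge and C4 a formal negative charge. C2 carries an acetyl group through C7, whose oxygen is O10. In the second molecule, C1 and C8 are joined by a triple bond. C1 carries a methyl group, and C8 carries a five-membered ring that holds one nitrogen and one oxygen.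

As drawn, from left to right, this step is a 1,3-dipolar cycloaddition of an azomethine ylide to an alkyne.

Two bonds form, C2-C8 and C4-C1, and no bond breaks. C2 and C4 are the outer atoms of the chain C2, N6, C4, and C8 and C1 are the two atoms of the triple bond. On the right of the drawing, C1 and C8 are joined by a double bond, C2 and N6 are joined by a single bond, and N6 carries no formal charge. C2 is joined to C8, N6 and C7, and C4 is joined to C1 and N6. A new five-membered ring stands in the drawn product.

Here the level is B3LYP-D3(BJ)/def2-SVP in the gas phase, energies are told in electronic energy and a barrier is measured from the complex of the two partners, save where something else is named. Along the path, the bond orders are of Wiberg's kind, in the IAO basis and the charges are IAO charges.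

The atoms to watch are C2 and C8 on one side, C4 and C1 on the other. Along the path, the point at 24% of the stretch of the path in which the bonds change has an electronic energy at B3LYP-D3(BJ)/def2-SVP in the gas phase of 12.5 kcal/mol above the complex of the two partners, with 2.58 Å for C2-C8 (bond order 0.13), 2.51 Å for C4-C1 (0.16).

Where does the transition state lie? 33% of the stretch of the path in which the bonds change lies before the transition state.

How far have the forming bonds come there? Early or late is judged here by the bond orders: on average the two forming bonds have come 22% of their way at the transition state (early under 40%, late over 60%), which makes it early; the place on the way, in per cent of the stretch, is a second measure.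

How high is the transition state? The calculation finds a barrier of 13.1 kcal/mol in electronic energy above the complex of the two partners at B3LYP-D3(BJ)/def2-SVP in the gas phase, and beside it stands a barrier of 13.5 kcal/mol in electronic energy above the complex of the two partners at ωB97M-V/def2-TZVP//B3LYP-D3(BJ)/def2-SVP in the gas phase.

The path runs in one stage. The transition state has the s-cis shape: the carbonyl group on C2 has its oxygen on the same side of its bond to C2 as the double bond C2-N6.

Then the look goes back to C2-C8 and C4-C1: the point at 74% of the stretch of the path in which the bonds change has an electronic energy at B3LYP-D3(BJ)/def2-SVP in the gas phase of 14.0 kcal/mol below the complex of the two partners, with 2.03 Å for C2-C8 (bond order 0.66), 1.72 Å for C4-C1 (0.86).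

At 74% of that stretch the path is not yet at its end: the energy there lies 41.5 kcal/mol above the minimum at the product end of the path. The calculation gives a reaction energy that comes to -55.5 kcal/mol in electronic energy between the minima at the two ends of the path at B3LYP-D3(BJ)/def2-SVP in the gas phase.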